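`FC(F)[C@@:9]12O[C@@H:8]([CH:6]=[CH:5]1)[C:2](C(F)(F)F)=[C:4]2C(F)(F)F`

Let us start with what sits on the two bridgeheads. C9 carries a difluoromethyl group and C8 carries a hydrogen, and an oxygen links the two. You will see that C9 is bonded to C4 and C8 to C2, and that C2 and C4 each bear a trifluoromethyl group and are drawn with a double bond between them. Across the molecule, C5 and C6 each carry one hydrogen and are drawn with a double bond of their own, C5 bonded to C9 and C6 bonded to C8. Now write the step down: `FC(F)[C@@:9]12O[C@@H:8]([CH:6]=[CH:5]1)[C:2](C(F)(F)F)=[C:4]2C(F)(F)F>>FC(F)[c:9]1o[cH:8][c:2](C(F)(F)F)[c:4]1C(F)(F)F.[CH:5]#[CH:6]`. As drawn, from left to right, this step is a retro-Diels-Alder loss of an alkyne from a 7-oxanorbornadiene to a furan. Which bonds must go? Read the two sides against each other and you find that C9-C5 and C8-C6 break. C5 and C6 leave as the alkyne on the right, and the ring that stays holds one oxygen and four carbons.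

What would you forecast from the structures alone? The forecaster reasoned that forming the furan should pull the step strongly, so the transition state should come early. The forecaster reasoned that C9, as the fully substituted bridgehead, should give up its bond more readily, so C9-C5 should change before C8-C6. The forecaster expected the fluorinated groups to bring the barrier down somewhat. The forecaster reasoned that loss of this alkyne should still be hard going. The forecaster pictured the whole process running in one stage through one transition state.

Now to the calculation. Bond orders are Wiberg bond orders in the IAO basis. Throughout, energies are given in electronic energy at B3LYP-D3(BJ)/def2-SVP in the gas phase, unless something else is named, and a barrier is counted from the minimum at the reactant end of the path. Keep your eye on C9-C5 and C8-C6: 2% into the stretch of the path in which the bonds change, the electronic energy at B3LYP-D3(BJ)/def2-SVP in the gas phase stands at 5.9 kcal/mol above the minimum at the reactant end of the path; C9-C5 is 1.66 Å long (bond order 0.89), C8-C6 is 1.65 Å long (0.91).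

Where does the transition state lie? The transition state lies at 52% of the stretch of the path in which the bonds change. The blind forecast that the transition state would be early does not hold: the two breaking bonds have made 60% of their change in bond order at the transition state, on average: by that measure (under 40% early, over 60% late) it is central; where it lies on the way, in per cent of the stretch, is another measure.

Do the two bonds change together or one after the other? The blind forecast that C9-C5 would change before C8-C6 along the path does not hold: along the path C8-C6 and C9-C5 change together. In the calculation, C9-C5 is half changed at 46% of the stretch of the path in which the bonds change, and C8-C6 is half changed at 45% of that stretch. C8-C6 and C9-C5 are about equally far along at the transition state.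

How high is the top of the path? The calculation gives a barrier in electronic energy above the minimum at the reactant end of the path at ωB97M-V/def2-TZVP//B3LYP-D3(BJ)/def2-SVP in the gas phase that comes to 41.4 kcal/mol. The path itself has a barrier in electronic energy above the minimum at the reactant end of the path at B3LYP-D3(BJ)/def2-SVP in the gas phase that comes to 36.4 kcal/mol. The blind forecast of 33.0 kcal/mol for the barrier in electronic energy above the minimum at the reactant end of the path at B3LYP-D3(BJ)/def2-SVP in the gas phase came out 3.4 kcal/mol too low.

On the shape of the profile, the blind forecast that the path would run in one stage holds: the path has a single stage.

Now look again at C9-C5 and C8-C6: 99% into the stretch of the path in which the bonds change, the electronic energy at B3LYP-D3(BJ)/def2-SVP in the gas phase stands at 21.0 kcal/mol above the minimum at the reactant end of the path; C9-C5 is 2.57 Å long (bond order 0.05), C8-C6 is 2.63 Å long (0.05). Note that the point at 99% of that stretch is not the path's end: its energy stands 9.4 kcal/mol above the minimum at the product end of the path. The step carries a reaction energy in electronic energy between the minima at the two ends of the path at B3LYP-D3(BJ)/def2-SVP in the gas phase that comes to 11.6 kcal/mol.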